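`COC(=O)[c:8]1[cH:6][cH:1]o[cH:7]1.FC(F)[CH:3]=[O:4]`

The ester group sits on C8 of `COC(=O)[c:8]1[cH:6][cH:1]o[cH:7]1`, and C8 is bonded to C7. C7 and C1 each carry one hydrogen, and each is bonded to the ring oxygen. In `[O:4]=[CH:3]C(F)F` the difluoromethyl group sits on C3, and C3 is double-bonded to O4. I write the step out in full: `COC(=O)[c:8]1[cH:6][cH:1]o[cH:7]1.FC(F)[CH:3]=[O:4]>>COC(=O)[C:8]1=[CH:6][C@@H:1]2O[C@H:7]1[O:4][C@@H:3]2C(F)F`. As drawn, from left to right, this step is a hetero-Diels-Alder reaction of a diene with a heterodienophile.

Now the bonds. Two bonds form: C1-C3 and C7-O4. C3-O4 drops to a single bond. C6-C8 rises to a double bond. The five-membered ring stays in the product, and C1 and C7 are now also joined through C3 and O4. That is all I can read from the drawing.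

I need the path next. The saddle point and the minima on both sides were optimised at B3LYP-D3(BJ)/def2-SVP. At the saddle point the reacting atoms form a ring of six atoms, and the shape is endo, with difluoromethyl as the reference group. Every other level is a single point on those geometries. So I have three questions. How far does the barrier shift from level to level? How high is it at each level? What is the reaction energy at each level?

The setting, unless another is named: electronic energy, B3LYP-D3(BJ)/def2-SVP, the gas phase, with a barrier measured from the separated molecules.

I start with the shifts. I take the change of basis set first. With B3LYP-D3(BJ)/def2-SVP as the reference, B3LYP-D3(BJ)/def2-TZVP//B3LYP-D3(BJ)/def2-SVP gives a barrier, counted from the separated molecules, that is 4.0 kcal/mol higher, in electronic energy in the gas phase. Next comes the remaining level. With B3LYP-D3(BJ)/def2-SVP as the reference, ωB97X-D/def2-TZVP//B3LYP-D3(BJ)/def2-SVP gives a barrier, counted from the separated molecules, that is 4.7 kcal/mol higher, in electronic energy in the gas phase.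

Now the barriers themselves, in the same order. I begin at the reference, where the calculation gives a 16.3 kcal/mol barrier above the separated molecules, in electronic energy at B3LYP-D3(BJ)/def2-SVP in the gas phase. The next level has a 20.3 kcal/mol barrier above the separated molecules, in electronic energy at B3LYP-D3(BJ)/def2-TZVP//B3LYP-D3(BJ)/def2-SVP in the gas phase. The remaining level has a 21.0 kcal/mol barrier above the separated molecules, in electronic energy at ωB97X-D/def2-TZVP//B3LYP-D3(BJ)/def2-SVP in the gas phase.

I turn to the two ends of the step, and I keep the same order. The reference level has a reaction energy that comes to 0.3 kcal/mol between the separate, relaxed molecules of the two sides, in electronic energy at B3LYP-D3(BJ)/def2-SVP in the gas phase. Next stands a reaction energy that comes to 5.2 kcal/mol between the separate, relaxed molecules of the two sides, in electronic energy at B3LYP-D3(BJ)/def2-TZVP//B3LYP-D3(BJ)/def2-SVP in the gas phase. The remaining level has a reaction energy that comes to 0.3 kcal/mol between the separate, relaxed molecules of the two sides, in electronic energy at ωB97X-D/def2-TZVP//B3LYP-D3(BJ)/def2-SVP in the gas phase. Outside that comparison, for steps much like this one the more reliable ωB97M-V/def2-TZVP puts the reaction energy about 4 kcal/mol lower than ωB97X-D/def2-TZVP does, which would make it about -4 kcal/mol for this step. In electronic energy the step is therefore downhill, not uphill.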